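The bonds to be made and broken stand in the labelled reaction `C[N:3]([C:6]#N)[CH2:2][OH:7]>>C[N:3]=[CH2:2].N#[C:6][OH:7]`: O7-C6 forms, while N3-C6 and C2-O7 break. What is called its class here: steps of two public data sets, computed anew, whose bonds form, break and change in order between the same elements and in the same pattern as this one's. The reactant `C[N:3]([C:6]#N)[CH2:2][OH:7]` is an open-chain, neutral molecule built around the nitrogen N3, which carries three substituents by single bonds: a methyl group, a cyano group attached through its carbon C6, and a hydroxymethyl group attached through its methylene carbon C2. N3 bears no hydrogen. The cyano group ends in an unlabelled nitrogen, joined to C6 by a triple bond. C2 bears two hydrogens besides N3 and O7, and the hydroxyl oxygen O7 is bonded to C2 and to one hydrogen. In the reactant, O7 and C6 stand three bonds apart, along the chain through C2 and N3. One molecule enters the step and two leave it. The hydroxyl group passes from C2 to C6, and its hydrogen stays on O7 in the drawn structures of both sides. C2-N3 rises to a double bond. The imine `[CH2:2]=[N:3]C` is new in that double bond: N3 now bears the methyl group and C2, and C2 bears its two hydrogens and N3 alone. The second product, `N#[C:6][OH:7]`, is new in the bond O7-C6: C6 now bears the hydroxyl group and its triple bond to the unlabelled nitrogen. At the saddle point, the reacting atoms C2, N3, C6 and O7 form a ring of four atoms. Counted from the minimum at the reactant end of the path: electronic energies, gas phase, geometries from B3LYP-D3(BJ)/def2-SVP throughout. 76.3 kcal/mol at B3LYP/def2-SVP, 76.0 kcal/mol at B3LYP-D3(BJ)/def2-SVP: this step's barrier moves by -0.3 kcal/mol between the two. Of its class 143 steps are computed alike: for them that move has a median of -0.3 kcal/mol, and eight of ten lie between -1.0 kcal/mol and +0.3 kcal/mol: this step lies inside that span. A small median move, -0.3 kcal/mol: what counts on a next step of this class computed alike is the allowance, 0.7 kcal/mol around the barrier at B3LYP/def2-SVP with the median added: it held in eight of ten or more of these steps. On this step itself 76.3 kcal/mol with the median added gives 76.0 kcal/mol, 0.0 kcal/mol from the 76.0 kcal/mol at B3LYP-D3(BJ)/def2-SVP: within that allowance; taken as it is, the barrier at B3LYP/def2-SVP misses that at B3LYP-D3(BJ)/def2-SVP by 0.3 kcal/mol; this step is one of the 143 steps counted.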